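Question: how high is the barrier of the step below, and how far does it differ when the structures optimised at one level are taken to other levels?

In `CC[N+:1](=[CH2:2])[O-:9]`, N1 bears an ethyl group and a formal positive charge, O9 bears a formal negative charge, and the methylene end C2 is double-bonded to N1. In `CC(=O)OCC[C:3]#[CH:5]`, C3 carries a two-carbon chain that ends in the ester group, while C5 is the terminal alkyne carbon and bears a hydrogen. The whole step is drawn as `CC[N+:1](=[CH2:2])[O-:9].CC(=O)OCC[C:3]#[CH:5]>>CC[N:1]1[CH2:2][C:3](CCOC(C)=O)=[CH:5][O:9]1`.

The step drawn here, read from left to right, is a 1,3-dipolar cycloaddition of a nitrone to an alkyne.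

Two bonds form: C2-C3 and O9-C5. C2-N1 drops to a single bond. C3-C5 is drawn triple on the left and double on the right. The drawn product holds a five-membered ring of N1, C2, C3, C5 and O9, and neither N1 nor O9 carries a formal charge there. At the saddle point, the reacting atoms form a ring of five atoms.

The saddle point and the minima on both sides were optimised at B3LYP-D3(BJ)/def2-SVP, and every other level is a single point on those geometries. The level is B3LYP-D3(BJ)/def2-SVP in the gas phase, the energies are given in electronic energy and a barrier is counted from the separated molecules, unless something else is named.

Three questions are open. What does B3LYP/6-31G(d) do to the barrier? What does M06-2X/def2-TZVP do to it? And what does ωB97X-D/def2-TZVP do?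

Begin with the level that shares its functional name with the geometry's own level: with B3LYP-D3(BJ)/def2-SVP as the reference, B3LYP/6-31G(d)//B3LYP-D3(BJ)/def2-SVP gives a barrier, counted from the separated molecules, that is 8.8 kcal/mol higher, in electronic energy in the gas phase (this shift includes the effect of dropping the dispersion correction). The two remaining levels share one basis set, and each has a functional of its own. For the first of these, with B3LYP-D3(BJ)/def2-SVP as the reference, M06-2X/def2-TZVP//B3LYP-D3(BJ)/def2-SVP gives a barrier, counted from the separated molecules, that is 7.1 kcal/mol higher, in electronic energy in the gas phase. For the second, with B3LYP-D3(BJ)/def2-SVP as the reference, ωB97X-D/def2-TZVP//B3LYP-D3(BJ)/def2-SVP gives a barrier, counted from the separated molecules, that is 7.8 kcal/mol higher, in electronic energy in the gas phase.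

With the differences stated, the heights themselves remain, in the same order of levels. Keeping the structures of the saddle point and of the minima on both sides as B3LYP-D3(BJ)/def2-SVP gave them, the barrier in electronic energy above the separated molecules in the gas phase is 8.7 kcal/mol at B3LYP-D3(BJ)/def2-SVP, 17.5 kcal/mol at B3LYP/6-31G(d), 15.8 kcal/mol at M06-2X/def2-TZVP and 16.5 kcal/mol at ωB97X-D/def2-TZVP.

The last question concerns the whole step, product against reactants. How large is its energy at each level? The calculation arrives at a reaction energy of -50.6 kcal/mol in electronic energy between the separate, relaxed molecules of the two sides at B3LYP-D3(BJ)/def2-SVP in the gas phase. Next comes a reaction energy of -45.2 kcal/mol in electronic energy between the separate, relaxed molecules of the two sides at B3LYP/6-31G(d)//B3LYP-D3(BJ)/def2-SVP in the gas phase. Then stands a reaction energy of -47.2 kcal/mol in electronic energy between the separate, relaxed molecules of the two sides at M06-2X/def2-TZVP//B3LYP-D3(BJ)/def2-SVP in the gas phase. The series closes with a reaction energy of -47.9 kcal/mol in electronic energy between the separate, relaxed molecules of the two sides at ωB97X-D/def2-TZVP//B3LYP-D3(BJ)/def2-SVP in the gas phase.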